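`CC(C)C[C:1]1=[C:8](C)[CH2:5][CH:3]=[CH:9][CH2:10]1>>CC(C)C[c:1]1[c:8](C)[cH:5][cH:3][cH:9][cH:10]1.[H][H]`

`C[Si](C)(C)O[C:1]1=[C:8](C)[CH2:5][CH:3]=[CH:9][CH2:10]1>>C[Si](C)(C)O[c:1]1[c:8](C)[cH:5][cH:3][cH:9][cH:10]1.[H][H]`

The two reactions shown share their class: either one, taken from left to right as drawn, is a loss of dihydrogen from a cyclohexa-1,4-diene to an arene.

The isobutyl member and the trimethylsiloxy member differ in a single group, the one on C1: the isobutyl member carries an isobutyl group there, attached through its methylene carbon, and the trimethylsiloxy member carries a trimethylsiloxy group, attached through oxygen. On the left-hand side of each reaction stands one molecule, a six-membered ring with the double bonds C1-C8 and C3-C9, a methyl group on C8, and two ring methylene carbons, C10 and C5, opposite each other. On the right-hand side stand two molecules: dihydrogen and the arene, a benzene ring with its two substituents on the neighbouring carbons C1 and C8. In both reactions the new bond is H10-H5, while H10-C10 and C5-H5 are lost, which leaves one hydrogen each on C10 and C5. The ring bonds C10-C1, C10-C9, C8-C5 and C5-C3 gain double-bond character, and C1-C8 and C3-C9 become ring bonds of the arene. On each side the changed group stands on C1, next to C10, an atom that gives up a hydrogen, and two ring bonds from C5, the other such atom.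

Gas phase and electronic energy are common to the four reaction energies; lower means more negative or less positive, and a lower member is named only where the two differ by more than 1.0 kcal/mol; for both members the reaction energy is taken between the separate, relaxed molecules of the two sides, right-hand side less left-hand side; structures are not part of the comparison: reactants and products are those optimised at B3LYP-D3(BJ)/def2-SVP for both levels.

The isobutyl member's reaction energy at M06-2X/def2-TZVP amounts to -0.6 kcal/mol, the trimethylsiloxy member's to 0.6 kcal/mol; the difference comes to 1.2 kcal/mol, and the lower value belongs to the isobutyl member.

At ωB97M-V/def2-TZVP the isobutyl member shows a reaction energy of 0.8 kcal/mol, the trimethylsiloxy member one of 2.0 kcal/mol, so that the isobutyl member lies 1.2 kcal/mol lower.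

The difference, the trimethylsiloxy member's reaction energy less the isobutyl member's, is what a formal exchange would cost or give: the trimethylsiloxy member's reaction forwards together with the isobutyl member's backwards.

The shifts from M06-2X/def2-TZVP to ωB97M-V/def2-TZVP are +1.4 kcal/mol (the isobutyl member) and +1.4 kcal/mol (the trimethylsiloxy member); the difference is +1.2 kcal/mol both times: unchanged to the tenth.

For this class the count runs over 107 pairs, which draw on 71 reactions: by size, reaction energies shift by 1.5 kcal/mol in the median and differences change by 0.1 kcal/mol; eight in ten differences change by no more than 0.2 kcal/mol; ranking is possible at M06-2X/def2-TZVP for 45 pairs: at ωB97M-V/def2-TZVP the ranking comes out the same in 43, opposite in none, too close to call in 2; the pairs counted for the class include this pair.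

Given a further pair from this class, no correction is applied: the difference at M06-2X/def2-TZVP is taken over at ωB97M-V/def2-TZVP, and eight times out of ten that misses by 0.2 kcal/mol or less; the ranking is kept in 43 of 45 ranked pairs; for a single reaction energy the median shift is 1.5 kcal/mol: at least twice a difference's 0.1 kcal/mol; whether either level is right in itself, these counts do not say.

The rule holds exactly here: the difference is the same to the tenth at both settings; the isobutyl member stays the lower member, at M06-2X/def2-TZVP and at ωB97M-V/def2-TZVP.

How often such an estimate holds was counted on some computed cases of the class; for further cases it may hold less often.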